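Every bond survives this step. Nothing breaks and nothing forms, and start and end share one drawing. Here it is: `[CH2:8]1[N:2]([CH2:4][CH2:5][N:6]([C:1](=O)/[CH:3]=C/c2cnc(nc2Oc2c(C)cc(C#N)cc2C)Nc2ccc(C#N)cc2)[CH2:7]1)S(C)(=O)=O`. I trace the moving part first. It runs C5-C4-N2-C8-C7-N6 and returns to C5. The step is a piperazine ring leaving its chair. N2 carries the methylsulfonyl group. N6 carries the carbonyl at C1. From C1 the vinyl arm leads through C3 to the pyrimidine, and the cyano-bearing aryl groups hang beyond it. C4, C5, C7 and C8 are plain methylene carbons. Behind the coordinates and energies stands OrbMol v2 (a neural network potential).

The forecaster saw the ring carrying flattened nitrogens and let that decide the call. It took N6 as an amide nitrogen held nearly planar by the carbonyl at C1, with soft ring torsions, and it thought the amide plane would stay intact while the vinyl arm rode along. It judged N2 shallow under its sulfonyl group, able to flatten as the ring distorted, at little steric cost. It placed the eclipsing that sets the barrier mostly on C4-C5 and C7-C8, the only true carbon-carbon torsions. It treated the aryl and pyrimidine parts as spectators and the polar repulsion between sulfonyl and carbonyl as nearly unchanged. It concluded that the barrier lay somewhat below that of a simple saturated carbon ring, with the twist-boat above the chair.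

Now I open the calculation. From the chair the ring passes to a twist-boat. Barriers start from the first minimum, as gas-phase electronic energy. The end lies at 0.4 kcal/mol against the start, which counts as level. Then I climb to the top of the path. I find a barrier of 5.5 kcal/mol. The path started from a single initial conformer. I hold the forecast beside this. On the barrier the forecaster offered 9.5 kcal/mol, which is 4.0 kcal/mol too high. The potential imitates ωB97M-V/def2-TZVPD. Now the geometry. I walk the points in order. The sum of the three bond angles at N2 is about 345° in the chair, 359° at the transition state and about 350° in the twist-boat. The total pucker of the ring is 0.57 Å in the chair, 0.56 Å at the saddle and 0.75 Å in the twist-boat. Then one last angle. The twist about C1-N6 (zero when flat) is about 15° at the saddle point. I mark the edge of my map. Other ways out of this chair, and the other chair, were not computed.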